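`c1nc([NH2:4])[cH:7][nH]1`

Let us start with the bonds. C7-H7 breaks and N4-H7 forms, and these two changes make up the whole step. Look at the reactant, `c1nc([NH2:4])[cH:7][nH]1`. You see a five-membered ring with two nitrogen atoms in it, an amino group N4 attached to one ring carbon, and next to that carbon the ring atom C7, which carries H7. What does the product look like? It is `c1nc([NH3+:4])[c-:7][nH]1`. The former H7 now stands on N4, which has three hydrogen atoms and a formal positive charge, and C7 is left bare with a formal negative charge. No atom leaves the molecule and none joins it; one hydrogen atom changes its place between two atoms that are separated by a single ring carbon.

Where do the geometries come from? The saddle point and the minima on both sides of it were optimised at B3LYP-D3(BJ)/def2-SVP in the gas phase. Every other level named below is a single point on those same structures.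

Two things are open, and you can put them as questions. How high is the barrier for moving H7 across? And how far does the number differ when the same structures are evaluated at the other levels?

To talk about energies you need a convention, and here it is: what follows is electronic energy at B3LYP-D3(BJ)/def2-SVP in the gas phase wherever nothing else is named, with each barrier counted from the minimum at the reactant end of the path.

Now the barriers. Take the geometry's own level, then its partner that carries no dispersion term, then the third level with its other basis set: with the saddle point and the minima on both sides kept as optimised at B3LYP-D3(BJ)/def2-SVP, the barrier in electronic energy above the minimum at the reactant end of the path in the gas phase comes to 76.6 kcal/mol at B3LYP-D3(BJ)/def2-SVP, 76.6 kcal/mol at B3LYP/def2-SVP and 76.4 kcal/mol at ωB97M-V/def2-TZVP.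

What about the energy between the two ends of the path? The geometry's own level yields a reaction energy of 64.1 kcal/mol in electronic energy between the minima at the two ends of the path at B3LYP-D3(BJ)/def2-SVP in the gas phase. Next to it stands a reaction energy of 64.0 kcal/mol in electronic energy between the minima at the two ends of the path at B3LYP/def2-SVP//B3LYP-D3(BJ)/def2-SVP in the gas phase. The third single point returns a reaction energy of 60.3 kcal/mol in electronic energy between the minima at the two ends of the path at ωB97M-V/def2-TZVP//B3LYP-D3(BJ)/def2-SVP in the gas phase.

Only now do we turn to the shifts in the barrier, in the same order of levels. For the first pair, in electronic energy in the gas phase, the change from B3LYP-D3(BJ)/def2-SVP to B3LYP/def2-SVP//B3LYP-D3(BJ)/def2-SVP moves the barrier, counted from the minimum at the reactant end of the path, by 0.0 kcal/mol, which counts as about the same. For the second pair, in electronic energy in the gas phase, the change from B3LYP-D3(BJ)/def2-SVP to ωB97M-V/def2-TZVP//B3LYP-D3(BJ)/def2-SVP moves the barrier, counted from the minimum at the reactant end of the path, by 0.2 kcal/mol, which counts as about the same.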